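What happens to the allyl group of this ester, which bonds change, and how high is the barrier?

Let us start from the drawing, `COC(=O)c1c[c:9]([O:8][CH2:4][CH:7]=[CH2:6])[cH:3][cH:5][cH:11]1>>COC(=O)C1=C[C:9](=[O:8])[C@@H:3]([CH2:6][CH:7]=[CH2:4])[CH:5]=[CH:11]1`. On the left stands a benzene ring. Its carbon C9 carries O8, and O8 carries the allyl chain: the methylene carbon C4, then C7, then the terminal methylene carbon C6, with a double bond between C7 and C6. Next to C9 lies C3, a ring carbon with one hydrogen, and beyond C3 come C5 and C11, each with one hydrogen as well. The methyl ester group stands on the ring carbon opposite C3, so it sits on neither C3 nor C9, and it stays untouched in this step.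

Now look at the right-hand side. The allyl chain hangs on C3, and it hangs by C6, the end that was free on the left. C4, the end that held O8, is now the free methylene end of the chain. So C3-C6 forms and O8-C4 breaks. Inside the chain, C4-C7 rises to a double bond and C7-C6 drops to a single bond.

The ring has to answer to this. C9-O8 rises to a double bond, which makes O8 a ketone oxygen, and C3-C9 drops to a single bond. C3 keeps its hydrogen, takes on the chain and becomes a saturated stereocentre, so C3-C5 drops to a single bond and C5-C11 rises to a double bond. The product ring still has six members, but it is no longer a benzene ring. It is a cyclohexadienone, a ketone with two carbon-carbon double bonds: one between C5 and C11, the other between the ester-bearing carbon and its neighbour next to C9. Neither side carries a formal charge, and the change is drawn as one step, a Claisen rearrangement.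

At the transition state, C3, C9, O8, C4, C7 and C6 form a six-membered ring in the shape of a boat, and C5 and C11 lie outside that ring.

How high is the climb to that boat?

Each number in a solvent rests on single points at the gas-phase geometries, in electronic energy at B3LYP-D3(BJ)/def2-SVP, and is set against the gas phase; the barrier is counted from the minimum at the reactant end of the path; up to 0.5 kcal/mol counts as about the same.

The calculation gives this rearrangement a barrier of 38.1 kcal/mol in the gas phase.

The conductor-like model lowers the barrier by 2.0 kcal/mol in acetonitrile and lowers it by 1.0 kcal/mol in toluene.

SMD lowers the barrier by 1.5 kcal/mol in acetonitrile and lowers it by 0.7 kcal/mol in toluene.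

Which of the two continuum models is used, the conductor-like one or SMD, moves the barrier by no more than 0.5 kcal/mol for either solvent.

By charge is meant the IAO charge.

The labelled atoms, as drawn, are C3, C5, C9 and C11 of the ring, O8, and C4, C7 and C6 of the allyl chain; at them C3-C6 forms, O8-C4 breaks, and C9-O8, C4-C7, C3-C9, C7-C6, C3-C5 and C5-C11 change their order.

At the transition state the labelled atoms bear 0.23 e more charge, signs aside, than at the reactant end of the path.

In every 100 steps computed alike whose labelled atoms bear over 0.10 e more charge, signs aside, at the transition state, acetonitrile in the conductor-like model lowers the barrier in 64, raises it in 15 and leaves it about the same in 21: this step belongs to the 64 with the lower barrier; in SMD acetonitrile lowers this step's barrier.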